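The step drawn as `CC/[N:6]=[N+:8](\C)[N-:7]C(C)=O.[CH:5]#[CH:3]>>CC[N:6]1[N:8](C)[N:7](C(C)=O)[CH:3]=[CH:5]1` has two bonds to make, N6-C5 and N7-C3, and none to break. N6 carries the ethyl group and is doubly bonded to N8 in the drawing. N8 carries the methyl group and the positive formal charge, and N7 carries the acetyl group and the negative formal charge. In the product N6-N8 drops to a single bond. C5-C3, a triple bond in the reactant, is drawn as a double bond there. The product is a five-membered ring of three nitrogen atoms and two carbon atoms, and it has no formal charges. The step drawn here, read from left to right, is a 1,3-dipolar cycloaddition of an azimine to an alkyne.

Where were the structures found? The saddle point and the minima on both sides were optimised at B3LYP-D3(BJ)/def2-SVP, the geometry's own level. Every other level named below is a single point on those same geometries.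

What does each other level do to the barrier of this one saddle point? How high is the barrier at each of them, and how large is the reaction energy? Throughout, the level is B3LYP-D3(BJ)/def2-SVP in the gas phase and the energies are given in electronic energy, unless something else is named; a barrier is counted from the separated molecules.

Start with the dispersion term. Take it away and B3LYP/def2-SVP remains. In the calculation, at B3LYP-D3(BJ)/def2-SVP, in electronic energy, the D3(BJ) dispersion term lowers the barrier, counted from the separated molecules, by 6.7 kcal/mol.

Now keep the functional and its dispersion term, and exchange the basis set. For that exchange, in electronic energy in the gas phase, the change from B3LYP-D3(BJ)/def2-SVP to B3LYP-D3(BJ)/6-31G(d)//B3LYP-D3(BJ)/def2-SVP moves the barrier, counted from the separated molecules, by 0.5 kcal/mol, which counts as about the same.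

The third change keeps the basis set of the geometry's own level and exchanges the functional. For this one, in electronic energy in the gas phase, the change from B3LYP-D3(BJ)/def2-SVP to ωB97X-D/def2-SVP//B3LYP-D3(BJ)/def2-SVP raises the barrier, counted from the separated molecules, by 3.0 kcal/mol.

With the shifts settled, how high is the barrier itself at each level? The calculation opens with an 8.3 kcal/mol barrier in electronic energy above the separated molecules at B3LYP-D3(BJ)/def2-SVP in the gas phase. Next in line stands a 15.0 kcal/mol barrier in electronic energy above the separated molecules at B3LYP/def2-SVP//B3LYP-D3(BJ)/def2-SVP in the gas phase. The exchange of basis set brings a 7.8 kcal/mol barrier in electronic energy above the separated molecules at B3LYP-D3(BJ)/6-31G(d)//B3LYP-D3(BJ)/def2-SVP in the gas phase. The exchange of functional brings an 11.3 kcal/mol barrier in electronic energy above the separated molecules at ωB97X-D/def2-SVP//B3LYP-D3(BJ)/def2-SVP in the gas phase.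

There remains the whole step, from the two reactants to the five-membered ring. How large is its energy change at each level, taken in the same order? The computed start is a reaction energy of -68.6 kcal/mol in electronic energy between the separate, relaxed molecules of the two sides at B3LYP-D3(BJ)/def2-SVP in the gas phase. Then comes a reaction energy of -61.9 kcal/mol in electronic energy between the separate, relaxed molecules of the two sides at B3LYP/def2-SVP//B3LYP-D3(BJ)/def2-SVP in the gas phase. The exchange of basis set brings a reaction energy of -68.1 kcal/mol in electronic energy between the separate, relaxed molecules of the two sides at B3LYP-D3(BJ)/6-31G(d)//B3LYP-D3(BJ)/def2-SVP in the gas phase. The exchange of functional brings a reaction energy of -75.3 kcal/mol in electronic energy between the separate, relaxed molecules of the two sides at ωB97X-D/def2-SVP//B3LYP-D3(BJ)/def2-SVP in the gas phase. Outside that comparison, ωB97M-V/def2-TZVP, which benchmarks usually find more accurate, gives this step a barrier of 14.6 kcal/mol and a reaction energy of -66.3 kcal/mol on the same geometries.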